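`CC(=O)/[CH:4]=[N+:8](\C)[CH2-:2].C[C:7](CO)=[CH2:1]`

Look first at what is drawn. The dipole `[CH2-:2]/[N+:8](C)=[CH:4]/C(C)=O` carries an acetyl group on C4 and two hydrogens on C2, and it meets a terminal alkene whose C7 bears a methyl group and one further group. In the hydroxymethyl member that alkene is `C=C(C)CO`, and the reaction is `CC(=O)/[CH:4]=[N+:8](\C)[CH2-:2].C[C:7](CO)=[CH2:1]>>CC(=O)[C@@H:4]1[N:8](C)[CH2:2][C@:7](C)(CO)[CH2:1]1`. In the methoxy member the alkene is `C=C(C)OC`, and the reaction is `CC(=O)/[CH:4]=[N+:8](\C)[CH2-:2].CO[C:7](C)=[CH2:1]>>CO[C@:7]1(C)[CH2:2][N:8](C)[C@H:4](C(C)=O)[CH2:1]1`. The dipole is the same in both, and only the group on C7 changes. Bond C2-C7 forms at C7, so the change sits on an atom that gains a bond. Oxygen is bonded straight to C7 in the methoxy member, while in the hydroxymethyl member a carbon stands between C7 and the oxygen. The other new bond, C4-C1, forms at the alkene's methylene end, C1.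

The forecaster reasoned that the acetyl group would pull electron density out of the dipole, and that the alkene would have to serve as the electron-rich partner. It reasoned that the lone pair on the oxygen at C7 would push density onto C1 in the methoxy member. The hydroxymethyl group one carbon away from C7 was thought to have only a weak effect. The forecaster expected the methoxy alkene to have the lower barrier, and it guessed a definite gap between the two.

Now the energies: unless something else is named, an energy here is an electronic energy at ωB97M-V/def2-TZVP on geometries from B3LYP-D3(BJ)/def2-SVP in the gas phase and a barrier is counted from the separated molecules. The blind forecast that the methoxy member would have the lower barrier does not hold: the barrier in electronic energy above the separated molecules at ωB97M-V/def2-TZVP//B3LYP-D3(BJ)/def2-SVP in the gas phase for the methoxy member, 12.3 kcal/mol, is higher than that for the hydroxymethyl member, 5.1 kcal/mol. As to the size of the gap, the blind forecast of 2.5 kcal/mol for the gap by which the methoxy member would lie below the other, both barriers taken in electronic energy above the separated molecules at ωB97M-V/def2-TZVP//B3LYP-D3(BJ)/def2-SVP in the gas phase, came out 9.7 kcal/mol too large. In the calculation, the barrier in electronic energy above the separated molecules at ωB97M-V/def2-TZVP//B3LYP-D3(BJ)/def2-SVP in the gas phase of the hydroxymethyl member lies 7.2 kcal/mol below that of the methoxy member. A second pair of barriers sits beside these: the barrier in electronic energy above the separated molecules at B3LYP-D3(BJ)/def2-SVP in the gas phase for the methoxy member, 8.3 kcal/mol, is higher than that for the hydroxymethyl member, 1.8 kcal/mol.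

For the transition states themselves, by bond order is meant the Wiberg bond order in the IAO basis, by charge the IAO charge, at B3LYP-D3(BJ)/def2-SVP. The transition state is early in both members. The changed group sits on C7. The bond to ask about next is C2-C7. In the optimised structures, C2-C7 at the transition state of the methoxy member, 2.15 Å, is shorter than that bond at the transition state of the hydroxymethyl member, 2.28 Å. Now the other new bond: the two members are about the same in the C4-C1 distance and the charge on C4, all at the transition state. Within each member, C2-C7 at the transition state of the methoxy member, 2.15 Å, is shorter than C4-C1, 2.42 Å, and C4-C1 at the transition state of the hydroxymethyl member, 2.43 Å, is longer than C2-C7, 2.28 Å. The step ends in the closed ring, and the reaction energy in electronic energy between the separate, relaxed molecules of the two sides at ωB97M-V/def2-TZVP//B3LYP-D3(BJ)/def2-SVP in the gas phase for the hydroxymethyl member, -64.1 kcal/mol, is lower than that for the methoxy member, -55.6 kcal/mol.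

Then the charges on the alkene and the dipole end. The atom that bears the changed group comes up again, and the charge on C7 at the transition state of the methoxy member, 0.19 e, is more positive than that at the transition state of the hydroxymethyl member, -0.02 e. Its partner in the new bond is C2, and the charge on C2 at the transition state of the hydroxymethyl member, -0.22 e, is more negative than that at the transition state of the methoxy member, -0.19 e. The methylene end of the alkene is C1, and the charge on C1 at the transition state of the hydroxymethyl member, -0.32 e, is more positive than that at the transition state of the methoxy member, -0.37 e. Which of these charges goes along with the barrier in this pair?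

In this pair the lower barrier in electronic energy above the separated molecules at ωB97M-V/def2-TZVP//B3LYP-D3(BJ)/def2-SVP in the gas phase goes with the less negative charge on C1 at the transition state.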